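I begin with what the forecaster could see. It saw the two drawn structures, the list of changing bonds, the level and the medium. It saw no number of the calculation. I want to keep those two things apart.

The reaction is `CC(O)[NH:2][O:7][CH3:5]>>C[C@H](O)[N@@H+:2]([O-:7])[CH3:5]`. I read the reactant first. N2 is bonded to O7, and O7 carries the methyl carbon C5. N2 also carries a hydrogen and the carbon that bears a hydroxyl group and a methyl group. Now the product. The methyl carbon sits on N2. N2 is drawn with a positive formal charge, O7 with a negative one. The nitrogen-oxygen bond is drawn on both sides. Two bonds change. C5-N2 forms. C5-O7 breaks. The three reacting atoms make a ring of three at the saddle point. That much is plain from the drawings.

Now the forecaster's reasoning. The forecaster pictured the methyl carbon bridging the two heteroatoms over a short base. It reasoned that the migrating carbon would need partial bonds to both neighbours at acute angles. It thought that oxygen would have to take up negative charge while nitrogen built its new bond. From this the forecaster expected a difficult shift and guessed the barrier accordingly. The forecaster judged the charge-separated product to lie above the neutral reactant, so it expected a late transition state. It therefore guessed that the forming bond would be somewhat shorter than the breaking one, and it expected both to be stretched over the short base.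

Now I turn to the saddle point itself. Geometry comes before anything else. The calculation gives lengths of 1.83 Å for C5-N2 and 1.90 Å for C5-O7 at the transition state. I want bond orders and charges next, and I need to know what they mean: the charges are IAO charges and the bond orders are of Wiberg's kind, in the IAO basis, at B3LYP-D3(BJ)/def2-SVP on the data set's geometries. The calculation gives a bond order of 0.49 for C5-N2 at the transition state and a bond order of 0.40 for C5-O7. On how far each has come: C5-N2 stands at 51% of its change in bond order, and C5-O7 stands at 62% of its change in bond order. Over both bonds, the two forming and breaking bonds have made 56% of their change in bond order on average. The calculation also gives a synchronicity of 0.90 at the transition state. The charges come next. I find N2 with a charge of -0.12 e at the transition state, C5 with a charge of -0.14 e and O7 with a charge of -0.57 e.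

Now I need energies, and a convention for them: what follows is electronic energy at B3LYP-D3/TZVP in the gas phase wherever nothing else is named, with each barrier counted from the reactant as the data set optimised it on its own. The saddle point and the energies, at B3LYP-D3/TZVP, come from the RGD1 data set, which assigned the saddle point to this reaction with a trained classifier and reports no path followed from it at a DFT level; ours, on the data set's geometries, are the bond orders and charges, at B3LYP-D3(BJ)/def2-SVP. The climb comes out as a barrier of 67.4 kcal/mol in electronic energy at B3LYP-D3/TZVP in the gas phase (above the reactant as the data set optimised it on its own). Between the two sides the calculation gives a reaction energy in electronic energy at B3LYP-D3/TZVP in the gas phase (between the molecules of the two sides, each as the data set optimised it on its own) that comes to 4.4 kcal/mol. For the way back it gives a reverse barrier of 63.0 kcal/mol in electronic energy at B3LYP-D3/TZVP in the gas phase (above the product as the data set optimised it on its own).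

I go through the verdicts one at a time. On the forming bond: the blind forecast of 1.98 Å for C5-N2 at the transition state is 0.15 Å longer than the calculated value and counts as a hit. On the breaking bond: the forecast of 2.03 Å for C5-O7 is 0.13 Å longer than the calculated value and counts as a hit. On the position of the saddle point: the blind forecast that the transition state would be late does not hold: the saddle point is central. On the barrier: the blind forecast of 52.0 kcal/mol for the barrier in electronic energy at B3LYP-D3/TZVP in the gas phase (above the reactant as the data set optimised it on its own) lies 15.4 kcal/mol under the calculated value.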